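`C[C:3]([O:8][CH2:5][C:4](c1ccc(Br)cc1)=[CH2:2])=[S:9]`

What sits on the reacting atoms? C3 carries a methyl group, the sulfur S9 by a double bond, and the oxygen O8 by a single bond. O8 is bonded to the methylene carbon C5, and C5 to C4. C4 bears a para-bromophenyl group and is joined by a double bond to the terminal methylene carbon C2. The reaction as drawn is `C[C:3]([O:8][CH2:5][C:4](c1ccc(Br)cc1)=[CH2:2])=[S:9]>>C[C:3](=[O:8])[S:9][CH2:2][C:4](c1ccc(Br)cc1)=[CH2:5]`.

The step drawn here, read from left to right, is a concerted [3,3] rearrangement of an O-allylic thiono compound to the S-allylic thiolo compound.

What must change? S9-C2 forms and O8-C5 breaks. S9-C3 drops to a single bond and C3-O8 rises to a double bond. C4-C2 drops to a single bond and C5-C4 rises to a double bond. C3, O8, C5, C4, C2 and S9 make up the ring of six atoms in which this happens, a chair at the transition state.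

The forecaster reasoned that trading a carbon-sulfur double bond for a carbon-oxygen double bond would release energy. The forecaster concluded that such a step should have an early transition state. The forecaster expected O8-C5 to change ahead of S9-C2 because a large, polarizable sulfur should bond at a long distance. The forecaster judged that the barrier would suit a rearrangement needing moderate heating. The path should run through one transition state in one continuous stage, with no intermediate.

Now the calculation. The level is B3LYP-D3(BJ)/def2-SVP in the gas phase and the energies are given in electronic energy, unless something else is named; a barrier is counted from the minimum at the reactant end of the path. The bond orders are of Wiberg's kind, in the IAO basis.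

What do S9-C2 and O8-C5 look like near the start of the stretch? 4% into the stretch of the path in which the bonds change, the electronic energy at B3LYP-D3(BJ)/def2-SVP in the gas phase stands at 20.1 kcal/mol above the minimum at the reactant end of the path; S9-C2 is 2.74 Å long (bond order 0.08), O8-C5 is 1.52 Å long (0.83).

Where does the transition state lie? The transition state comes at 32% of the stretch of the path in which the bonds change. On its position by bond order, the blind forecast that the transition state would be early does not hold: the two forming and breaking bonds have made 40% of their change in bond order at the transition state, on average: by that measure (under 40% early, over 60% late) it is central; where it lies on the way, in per cent of the stretch, is another measure.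

Which of O8-C5 and S9-C2 moves first? O8-C5 reaches half of its change at 32% of the stretch of the path in which the bonds change; S9-C2 reaches half of its change at 48% of that stretch. At the transition state, O8-C5 is further along than S9-C2. The blind forecast that O8-C5 would change before S9-C2 along the path has the numbers leaning in its favour: they put O8-C5 ahead, though not by enough on every measure for a firm call.

How many stages does the path have? The forecast that the path would run in one stage holds: the path runs in one stage.

And how high is the pass over which C2 reaches S9? The climb comes out as a barrier of 32.6 kcal/mol in electronic energy above the minimum at the reactant end of the path at ωB97M-V/def2-TZVP//B3LYP-D3(BJ)/def2-SVP in the gas phase. The path's own energies show a barrier of 29.0 kcal/mol in electronic energy above the minimum at the reactant end of the path at B3LYP-D3(BJ)/def2-SVP in the gas phase. The blind forecast of 25.0 kcal/mol for the barrier in electronic energy above the minimum at the reactant end of the path at B3LYP-D3(BJ)/def2-SVP in the gas phase came out 4.0 kcal/mol too low.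

What is left of O8-C5 further along, and how much of S9-C2 stands there? 74% into the stretch of the path in which the bonds change, the electronic energy at B3LYP-D3(BJ)/def2-SVP in the gas phase stands at 15.5 kcal/mol above the minimum at the reactant end of the path; S9-C2 is 2.20 Å long (bond order 0.76), O8-C5 is 2.33 Å long (0.07).

At 74% of that stretch the path is not yet at its end: the energy there lies 27.2 kcal/mol above the minimum at the product end of the path. The calculation finds a -11.7 kcal/mol reaction energy in electronic energy between the minima at the two ends of the path at B3LYP-D3(BJ)/def2-SVP in the gas phase.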